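`C=C[C:2]#[N+:1][O-:8].O=C/[CH:3]=[CH:9]/C(F)(F)F>>C=C[C:2]1=[N:1][O:8][C@@H:3](C=O)[C@@H:9]1C(F)(F)F`

`C=C[C:2]#[N+:1][O-:8].O=C/[CH:3]=[CH:9]/Cl>>C=C[C:2]1=[N:1][O:8][C@@H:3](C=O)[C@@H:9]1Cl`

The two reactions drawn here belong to one class: read from left to right, each is a 1,3-dipolar cycloaddition of a nitrile oxide to an alkene.

Single change between the two structures: the group on C9, a trifluoromethyl group in the trifluoromethyl member and a chlorine atom in the chloro member. Everything else in the drawings is shared. The nitrile oxide is one and the same molecule in both members: a vinyl group on C2, the C2-N1 triple bond, and O8 on N1, with a formal plus charge on N1 and a formal minus charge on O8. The alkene partner has the double bond C9-C3, drawn trans; C3 carries an aldehyde group, and C9 carries the changed group. In both members two bonds form: C2-C9 and O8-C3. None is drawn as breaking. C9-C3 drops to a single bond, and C2-N1 stands as a double bond in the product. The changed group sits directly on a reacting atom: C9 gains a bond to C2 and keeps its substituent. The double bond of the vinyl group is untouched in both members. Each product is a five-membered ring of C2, N1, O8, C3 and C9, with the three substituents still on their carbons and with C3 and C9 drawn as stereocentres.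

All barriers here are electronic energies in the gas phase; the zero of both barriers is the separated molecules; both levels use one set of geometries, optimised at B3LYP-D3(BJ)/def2-SVP; gaps of 1.0 kcal/mol or less are left uncalled.

At B3LYP-D3(BJ)/def2-SVP one finds a barrier of 4.3 kcal/mol for the trifluoromethyl member and of 8.2 kcal/mol for the chloro member: the two lie 3.9 kcal/mol apart, and the trifluoromethyl member has the lower barrier.

For the trifluoromethyl member the barrier at ωB97M-V/def2-TZVP is 10.1 kcal/mol, for the chloro member it is 13.6 kcal/mol: the trifluoromethyl member has the lower barrier, by 3.5 kcal/mol.

From B3LYP-D3(BJ)/def2-SVP to ωB97M-V/def2-TZVP the trifluoromethyl member's barrier moves by +5.8 kcal/mol and the chloro member's by +5.4 kcal/mol; taken as the chloro member's barrier less the trifluoromethyl member's, the gap is +3.9 kcal/mol at B3LYP-D3(BJ)/def2-SVP and +3.5 kcal/mol at ωB97M-V/def2-TZVP, a move of 0.4 kcal/mol.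

Over 847 counted pairs, made of 938 reactions of this class, the sizes of the moves have these medians: 4.8 kcal/mol for a barrier, 0.3 kcal/mol for a gap; for eight of ten gaps the move is 0.6 kcal/mol or less; 475 of the pairs have a gap that is called at B3LYP-D3(BJ)/def2-SVP: at ωB97M-V/def2-TZVP the order is kept in 435 of these, turned round in none and too close to call in 40; the class's count takes in this pair too.

Should a further pair of this class come up, the gap at ωB97M-V/def2-TZVP is usually found within 0.6 kcal/mol of the gap at B3LYP-D3(BJ)/def2-SVP; a barrier by itself moves by 4.8 kcal/mol in the median, at least twice as far as a gap (0.3 kcal/mol); these numbers leave aside how near either level comes to the truth.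

For this pair the gap's move is 0.4 kcal/mol: within the 0.6 kcal/mol that covers eight cases of ten; and the order stands: the lower barrier is the trifluoromethyl member's at B3LYP-D3(BJ)/def2-SVP and at ωB97M-V/def2-TZVP.

How often such an estimate holds was counted on some computed cases of the class; for further cases it may hold less often.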